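What can be read off the drawing, before any energy enters? The reaction as drawn is `c1cc(-[c:5]2nc[cH:2][n:8][n:9]2)co1.Clc1ccc([C:4]#[CH:3])cc1>>Clc1ccc(-[c:4]2[cH:2]cn[c:5](-c3ccoc3)[cH:3]2)cc1.[N:9]#[N:8]`. In `[cH:2]1cn[c:5](-c2ccoc2)[n:9][n:8]1` the furan ring sits on C5, which stands between N9 and another ring nitrogen. C2 carries a hydrogen and is bonded to N8. In `[CH:3]#[C:4]c1ccc(Cl)cc1` the chlorophenyl group sits on C4, and C3 carries a hydrogen. C2-C4 forms and C5-C3 forms, while C2-N8 breaks and N9-C5 breaks. N8 and N9 leave as `N#N`, and a pyridine ring remains with the furan ring and the chlorophenyl group on it.

The step drawn here, read from left to right, is a Diels-Alder reaction of a triazine or pyridazine with an alkyne in which dinitrogen leaves in the same kinetic step. From the saddle point the path followed at this level leads down to the aromatic ring and dinitrogen and passes the bicyclic adduct's geometry without stopping at a minimum.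

How high is the barrier, then? A sceptic asks in return which energy is meant, and counted from where. The convention comes ahead of any number: unless something else is named, an energy here is an electronic energy at ωB97M-V/def2-TZVP on geometries from B3LYP-D3(BJ)/def2-SVP in the gas phase, and a barrier is counted from the separated molecules. On this footing the saddle point carries a barrier of 24.5 kcal/mol at ωB97M-V/def2-TZVP//B3LYP-D3(BJ)/def2-SVP in the gas phase, in electronic energy, above the separated molecules.

What happens once vibrations enter? Zero-point energy brings a barrier of 24.8 kcal/mol at ωB97M-V/def2-TZVP//B3LYP-D3(BJ)/def2-SVP in the gas phase, in electronic energy with zero-point energy, above the separated molecules. Enthalpy brings a barrier of 24.5 kcal/mol at ωB97M-V/def2-TZVP//B3LYP-D3(BJ)/def2-SVP in the gas phase, in enthalpy, above the separated molecules. Free energy is the next test, and there the calculation has a barrier of 37.4 kcal/mol at ωB97M-V/def2-TZVP//B3LYP-D3(BJ)/def2-SVP in the gas phase, in free energy (harmonic, 1 atm), above the separated molecules.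

Does the handling of soft vibrations count as well? The treatment after Grimme gives each vibration an entropy between that of a harmonic oscillator and that of a free rotor, nearer the rotor the softer the vibration, and it keeps zero-point energy and enthalpy harmonic. With it the saddle point has a barrier of 38.9 kcal/mol at ωB97M-V/def2-TZVP//B3LYP-D3(BJ)/def2-SVP in the gas phase, in free energy (low modes after Grimme, 1 atm), above the separated molecules.

What of the standard state? The harmonic treatment then gives a barrier of 35.5 kcal/mol at ωB97M-V/def2-TZVP//B3LYP-D3(BJ)/def2-SVP in the gas phase, in free energy (harmonic, 1 M), above the separated molecules. The treatment after Grimme gives a barrier of 37.0 kcal/mol at ωB97M-V/def2-TZVP//B3LYP-D3(BJ)/def2-SVP in the gas phase, in free energy (low modes after Grimme, 1 M), above the separated molecules.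

Is the separated pair the right zero at all? The two partners also form a complex, and that is a second starting point. Counted from it, the saddle point has a barrier of 29.6 kcal/mol at ωB97M-V/def2-TZVP//B3LYP-D3(BJ)/def2-SVP in the gas phase, in electronic energy, above the complex of the two partners. The free energy from that complex comes out as a barrier of 32.9 kcal/mol at ωB97M-V/def2-TZVP//B3LYP-D3(BJ)/def2-SVP in the gas phase, in free energy (harmonic, 1 atm), above the complex of the two partners.

How far apart do the two zeros lie? In the calculation, counted from the complex of the two partners the barrier in electronic energy at B3LYP-D3(BJ)/def2-SVP in the gas phase is 7.0 kcal/mol higher than counted from the separated molecules. One caution: in a basis of this size each partner borrows the other's basis functions once the two are close, which lowers the complex and the transition state by a few kcal/mol against the separated molecules (basis-set superposition).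

Where does the step lead? The path has a -96.5 kcal/mol reaction energy at ωB97M-V/def2-TZVP//B3LYP-D3(BJ)/def2-SVP in the gas phase, in electronic energy, between the minima at the two ends of the path. It also has a -92.4 kcal/mol reaction energy at B3LYP-D3(BJ)/def2-SVP in the gas phase, in electronic energy, between the minima at the two ends of the path.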